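I begin with the drawn structures. The hydrogen member is `N1O[CH:6]([OH:4])[N:1]=[CH:9]1>>N1O[CH:6]=[N:1][CH:9]1[OH:4]`. The methyl member is `C[C:9]1=[N:1][CH:6]([OH:4])ON1>>C[C:9]1([OH:4])NO[CH:6]=[N:1]1`. Both reactants are rings of five atoms. C6 carries the hydroxyl oxygen O4 and sits between the ring oxygen and N1. N1 is doubly bonded to C9. C9 is bonded to the ring nitrogen that bears a hydrogen.

Now I list what must change. C6-O4 breaks. C9-O4 forms. C9-N1 drops to a single bond. C6-N1 rises to a double bond. The reacting atoms O4, C6, N1 and C9 make a ring of four atoms at the saddle point.

What is the one change? The group on C9 is hydrogen in one reactant, `[OH:4][CH:6]1[N:1]=[CH:9]NO1`, and methyl in the other, `C[C:9]1=[N:1][CH:6]([OH:4])ON1`. C9 is a reacting atom itself. It receives the new bond to O4.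

What would one expect from the structures alone? The forecaster pictured O4 bridging the two carbons with positive charge shared over C6, N1 and C9. It reasoned that a methyl group on C9 would feed electron density into that charged fragment and would stabilise the saddle point directly. The forecaster thought that the methyl group would also stabilise the reactant at the doubly bonded carbon, and that it would sit less well on the tetrahedral carbon of the product. The forecaster judged the first effect to be the stronger one. The methyl member should then have the lower barrier, by a small margin.

I need energies now, and a convention for them: barriers are counted from the reactant as the data set optimised it on its own; unless something else is named they are given in electronic energy, in the gas phase, at B3LYP-D3/TZVP. The energies are the RGD1 data set's own, at B3LYP-D3/TZVP; the set assigned each saddle point to its reaction with a trained classifier and reports no path followed from any of them at a DFT level; bond orders and charges are ours, at B3LYP-D3(BJ)/def2-SVP on the data set's geometries.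

On which barrier lies where: the blind forecast that the methyl member would have the lower barrier holds: the barrier in electronic energy at B3LYP-D3/TZVP in the gas phase (above the reactant as the data set optimised it on its own) for the hydrogen member, 57.5 kcal/mol, is higher than that for the methyl member, 55.3 kcal/mol. The calculation gives the difference directly: the barrier in electronic energy at B3LYP-D3/TZVP in the gas phase (above the reactant as the data set optimised it on its own) of the methyl member lies 2.2 kcal/mol below that of the hydrogen member. On the size of the gap: the blind forecast of 2.0 kcal/mol for the gap by which the methyl member would lie below the other, both barriers taken in electronic energy at B3LYP-D3/TZVP in the gas phase (above the reactant as the data set optimised it on its own), came out 0.2 kcal/mol too small, which counts as a hit.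

Next I look at each saddle point. The methyl group stands on C9. I ask about C9-O4, then about C6-O4. For the hydrogen member, C9-O4 at the transition state of the hydrogen member, 2.30 Å, and C6-O4, 2.29 Å, are about the same. For the methyl member, C9-O4 at the transition state of the methyl member, 2.32 Å, and C6-O4, 2.30 Å, are about the same.

How far has each bond changed? A word on the scale: the bond orders are of Wiberg's kind, in the IAO basis, at B3LYP-D3(BJ)/def2-SVP on the data set's geometries. By that scale, at the transition state of the hydrogen member, C9-O4 is less advanced than C6-O4. Likewise, C6-O4 is further along than C9-O4 at the transition state of the methyl member. On the position of the saddle point: the transition state is central in both members. Side by side, the two members are about the same in the C9-O4 distance, the C6-O4 distance, the mean share of their change in bond order that the two forming and breaking bonds have made and the synchronicity, all at the transition state.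

One thing remains, the energy between the two sides of each step: the reaction energy in electronic energy at B3LYP-D3/TZVP in the gas phase (between the molecules of the two sides, each as the data set optimised it on its own) for the methyl member, 1.4 kcal/mol, is higher than that for the hydrogen member, -0.4 kcal/mol.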